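`FC(F)(F)[C:6]([CH:5]=[CH2:7])=[CH2:1].O=C(C(F)(F)F)[CH:8]=[CH2:4]`

I start with the groups on the reacting carbons. The trifluoromethyl group sits on C6, the inner diene carbon bonded to the methylene end C1. C6 is also bonded to C5, and C5 carries the other methylene end, C7. In the second molecule a trifluoroacetyl group sits on C8, and C8 is double-bonded to the methylene end C4. Now the whole step as drawn: `FC(F)(F)[C:6]([CH:5]=[CH2:7])=[CH2:1].O=C(C(F)(F)F)[CH:8]=[CH2:4]>>O=C(C(F)(F)F)[C@@H:8]1[CH2:7][CH:5]=[C:6](C(F)(F)F)[CH2:1][CH2:4]1`.

As drawn, from left to right, this step is a Diels-Alder reaction.

I read the changes off the drawing. Two bonds form: C7-C8 and C1-C4. C5-C6 rises to a double bond. C7-C5, C6-C1 and C8-C4 each drop to a single bond. The product ring holds six atoms, and I count them as C1, C4, C8, C7, C5 and C6. The transition state I follow is exo, with the trifluoroacetyl carbonyl group s-cis to the C8-C4 double bond. That settles the connectivity, so I move on to the energy.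

The forecaster thought the trifluoroacetyl group would strongly activate the vinyl partner. The forecaster reasoned that the trifluoromethyl group on C6 would deactivate the diene. The forecaster concluded that these two effects would partly cancel. The forecaster expected the turning of pi bonds into sigma bonds to make the step strongly exothermic. It thought the fluorinated groups would change this only slightly.

Now I need a convention. The level is ωB97M-V/def2-TZVP//B3LYP-D3(BJ)/def2-SVP in the gas phase, the energies are given in electronic energy and a barrier is counted from the separated molecules, unless something else is named. For the climb to the saddle point, the calculation finds a 13.5 kcal/mol barrier above the separated molecules, in electronic energy at ωB97M-V/def2-TZVP//B3LYP-D3(BJ)/def2-SVP in the gas phase. The blind forecast of 17.0 kcal/mol for the barrier in electronic energy above the separated molecules at ωB97M-V/def2-TZVP//B3LYP-D3(BJ)/def2-SVP in the gas phase turned out 3.5 kcal/mol too high.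

Where else can the count start? The second zero gives a 17.6 kcal/mol barrier above the complex of the two partners, in electronic energy at ωB97M-V/def2-TZVP//B3LYP-D3(BJ)/def2-SVP in the gas phase. How far apart do the two zeros lie on the geometry's own level? Counted from the complex of the two partners the barrier in electronic energy at B3LYP-D3(BJ)/def2-SVP in the gas phase is 6.7 kcal/mol higher than counted from the separated molecules. Keep basis-set superposition in mind: with a double-zeta basis, partners that sit close use each other's basis functions, so the complex and the saddle point both come out a few kcal/mol too low relative to the separated molecules.

Next question: what does the choice of level do to the number? I hold the structures and go through the list. Level after level on the same structures (the saddle point and the minima on both sides, from B3LYP-D3(BJ)/def2-SVP), the barrier in electronic energy above the separated molecules in the gas phase reads 5.3 kcal/mol at B3LYP-D3(BJ)/def2-SVP, 8.8 kcal/mol at M06-2X/6-31G(d), 11.7 kcal/mol at ωB97X-D/6-311+G(d,p), 13.2 kcal/mol at ωB97X-D/def2-TZVP and 13.5 kcal/mol at ωB97M-V/def2-TZVP. I want each step against the starting level as well. To begin, going from B3LYP-D3(BJ)/def2-SVP to M06-2X/6-31G(d)//B3LYP-D3(BJ)/def2-SVP, in electronic energy in the gas phase, raises the barrier, counted from the separated molecules, by 3.5 kcal/mol. Next, going from B3LYP-D3(BJ)/def2-SVP to ωB97X-D/6-311+G(d,p)//B3LYP-D3(BJ)/def2-SVP, in electronic energy in the gas phase, raises the barrier, counted from the separated molecules, by 6.4 kcal/mol. And then, going from B3LYP-D3(BJ)/def2-SVP to ωB97X-D/def2-TZVP//B3LYP-D3(BJ)/def2-SVP, in electronic energy in the gas phase, raises the barrier, counted from the separated molecules, by 7.9 kcal/mol.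

The medium comes last, and I take the solvents in turn. For one model, at B3LYP-D3(BJ)/def2-SVP, in electronic energy, a conductor-like polarizable continuum model of toluene in place of the gas phase moves the barrier, counted from the separated molecules, by 0.1 kcal/mol: the two values count as about the same. With the second, at B3LYP-D3(BJ)/def2-SVP, in electronic energy, the SMD (solvation model based on density) continuum model of toluene in place of the gas phase moves the barrier, counted from the separated molecules, by 0.3 kcal/mol: the two values count as about the same. Switching solvent, at B3LYP-D3(BJ)/def2-SVP, in electronic energy, a conductor-like polarizable continuum model of acetonitrile in place of the gas phase moves the barrier, counted from the separated molecules, by 0.2 kcal/mol: the two values count as about the same. Once again with the second model, at B3LYP-D3(BJ)/def2-SVP, in electronic energy, the SMD (solvation model based on density) continuum model of acetonitrile in place of the gas phase moves the barrier, counted from the separated molecules, by 0.7 kcal/mol: the two values count as about the same.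

Where does the step lead? I note a -37.9 kcal/mol reaction energy between the minima at the two ends of the path, in electronic energy at B3LYP-D3(BJ)/def2-SVP in the gas phase. I note a -40.7 kcal/mol reaction energy between the minima at the two ends of the path, in electronic energy at ωB97M-V/def2-TZVP//B3LYP-D3(BJ)/def2-SVP in the gas phase. I note a -50.0 kcal/mol reaction energy between the separate, relaxed molecules of the two sides, in electronic energy at ωB97M-V/def2-TZVP//B3LYP-D3(BJ)/def2-SVP in the gas phase. The blind forecast of -37.0 kcal/mol for the reaction energy in electronic energy between the separate, relaxed molecules of the two sides at ωB97M-V/def2-TZVP//B3LYP-D3(BJ)/def2-SVP in the gas phase turned out 13.0 kcal/mol too high.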